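Look at what sits on the reacting atoms in `COC(=O)[N:8]=[N+:4]=[N-:7].CC(=O)OCC[C:5]#[CH:2]>>COC(=O)[n:8]1[n:4][n:7][cH:2][c:5]1CCOC(C)=O`. N8 of the azide carries a methoxycarbonyl group, N4 stands in the middle of the nitrogen chain, and N7 at its end is bare. On the alkyne, C5 carries a two-carbon chain that ends in an acetate, and C2 carries a hydrogen. The new bonds are N8-C5 and N7-C2. The product is a five-membered ring of three nitrogens and two carbons, with the methoxycarbonyl group and the chain on neighbouring ring atoms.

The step drawn here, read from left to right, is a 1,3-dipolar cycloaddition of an azide to an alkyne.

The forecaster reasoned that the methoxycarbonyl group would pull electron density from the azide. It reasoned that the saturated chain would leave the alkyne essentially unactivated. That pairing should give a barrier somewhat below that of a plain alkyl azide with a plain alkyne. The forecaster also reasoned that the two groups would come close in the forming ring and cost some energy, and that the orbital pairing should be the less favourable one, though this last premise is probably mistaken: joining the end nitrogen of an electron-poor azide to the terminal carbon of an alkyl alkyne, as here, is normally the better orbital match. For the overall change, the forecaster reasoned that trading pi bonds for two sigma bonds and an aromatic ring would make the reaction run downhill. It expected the acyl group on the ring nitrogen to trim that gain by competing for the nitrogen lone pair. It expected the neighbouring substituents to take a further slice off.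

From here on, the level is ωB97M-V/def2-TZVP//B3LYP-D3(BJ)/def2-SVP in the gas phase, the energies are given in electronic energy and a barrier is counted from the separated molecules, unless something else is named. The calculation gives a barrier of 20.2 kcal/mol in electronic energy above the separated molecules at ωB97M-V/def2-TZVP//B3LYP-D3(BJ)/def2-SVP in the gas phase. The blind forecast of 24.0 kcal/mol for the barrier in electronic energy above the separated molecules at ωB97M-V/def2-TZVP//B3LYP-D3(BJ)/def2-SVP in the gas phase came out 3.8 kcal/mol too high.

That bare figure is the starting point for the other kinds of energy. The first correction brings a barrier of 21.2 kcal/mol in electronic energy with zero-point energy above the separated molecules at ωB97M-V/def2-TZVP//B3LYP-D3(BJ)/def2-SVP in the gas phase. Then comes a barrier of 20.6 kcal/mol in enthalpy above the separated molecules at ωB97M-V/def2-TZVP//B3LYP-D3(BJ)/def2-SVP in the gas phase. Going from electronic energy to enthalpy at B3LYP-D3(BJ)/def2-SVP in the gas phase moves the barrier, counted from the separated molecules, by 0.4 kcal/mol: the two values count as about the same.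

The free energy of activation is the free energy of the saddle point minus that of the separated starting molecules, at a stated temperature and standard state. That kind of energy opens with a barrier of 35.2 kcal/mol in free energy (harmonic, 1 atm) above the separated molecules at ωB97M-V/def2-TZVP//B3LYP-D3(BJ)/def2-SVP in the gas phase. Going from electronic energy to free energy (harmonic, 1 atm) at B3LYP-D3(BJ)/def2-SVP in the gas phase raises the barrier, counted from the separated molecules, by 15.0 kcal/mol. A new treatment of the low modes brings a barrier of 35.6 kcal/mol in free energy (low modes after Grimme, 1 atm) above the separated molecules at ωB97M-V/def2-TZVP//B3LYP-D3(BJ)/def2-SVP in the gas phase. A swap of standard state brings a barrier of 33.3 kcal/mol in free energy (harmonic, 1 M) above the separated molecules at ωB97M-V/def2-TZVP//B3LYP-D3(BJ)/def2-SVP in the gas phase. With both swaps comes a barrier of 33.7 kcal/mol in free energy (low modes after Grimme, 1 M) above the separated molecules at ωB97M-V/def2-TZVP//B3LYP-D3(BJ)/def2-SVP in the gas phase.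

Next comes the method. Level after level on the same structures (the saddle point and the minima on both sides, from B3LYP-D3(BJ)/def2-SVP), the barrier in electronic energy above the separated molecules in the gas phase reads 11.4 kcal/mol at B3LYP-D3(BJ)/def2-SVP, 19.1 kcal/mol at B3LYP/6-31G(d), 17.7 kcal/mol at B3LYP-D3(BJ)/def2-TZVP, 17.0 kcal/mol at ωB97X-D/def2-SVP and 20.2 kcal/mol at ωB97M-V/def2-TZVP. Taking the geometry's own level as the start, from B3LYP-D3(BJ)/def2-SVP to B3LYP-D3(BJ)/def2-TZVP//B3LYP-D3(BJ)/def2-SVP the barrier, counted from the separated molecules, rises by 6.3 kcal/mol; both barriers are in electronic energy in the gas phase. A second comparison has the same start: from B3LYP-D3(BJ)/def2-SVP to ωB97X-D/def2-SVP//B3LYP-D3(BJ)/def2-SVP the barrier, counted from the separated molecules, rises by 5.6 kcal/mol; both barriers are in electronic energy in the gas phase. For the third, from B3LYP-D3(BJ)/def2-SVP to B3LYP/6-31G(d)//B3LYP-D3(BJ)/def2-SVP the barrier, counted from the separated molecules, rises by 7.7 kcal/mol; both barriers are in electronic energy in the gas phase.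

The path ends in a -60.7 kcal/mol reaction energy in electronic energy between the minima at the two ends of the path at ωB97M-V/def2-TZVP//B3LYP-D3(BJ)/def2-SVP in the gas phase. The same path shows a -59.4 kcal/mol reaction energy in electronic energy between the minima at the two ends of the path at B3LYP-D3(BJ)/def2-SVP in the gas phase. The step carries a -69.1 kcal/mol reaction energy in electronic energy between the separate, relaxed molecules of the two sides at ωB97M-V/def2-TZVP//B3LYP-D3(BJ)/def2-SVP in the gas phase. The blind forecast of -56.0 kcal/mol for the reaction energy in electronic energy between the separate, relaxed molecules of the two sides at ωB97M-V/def2-TZVP//B3LYP-D3(BJ)/def2-SVP in the gas phase came out 13.1 kcal/mol too high.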